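Study notes on this step: `C[C:4](=[CH2:6])[CH2:2][S@@:1](C)=[N:5]C(=O)C(F)(F)F>>C[C:4]([CH2:6][N:5](C(=O)C(F)(F)F)[S:1]C)=[CH2:2]`.

From the structures alone, the forecaster reasoned that a polarized sulfur-nitrogen linkage would give way to ordinary covalent bonds, and that the step should release energy. As drawn, from left to right, this step is a [2,3] rearrangement of an allyl sulfilimine to an N-allyl sulfenamide. Reading the drawing: N5 carries the trifluoroacetyl group, S1 carries a methyl group and C2, and C4 carries a methyl group. C2-S1 breaks and C6-N5 forms as a new bond, while C6-C4 and S1-N5 drop to single bonds and C4-C2 rises to a double bond.

The forecaster reasoned that the trifluoroacetyl group would make N5 a weaker nucleophile toward C6. That should raise the barrier. The same group should also stabilize the reactant. The methyl group on C4 should help the carbon terminus accept the new bond. The forecaster concluded that the deactivated nitrogen would push the barrier up somewhat, and it guessed a value for that barrier. The forecaster argued that an exothermic step should have a transition state resembling the reactant, and that this transition state would sit on the early side of the path. The forecaster pictured C2-S1 as stretched but only partly broken. The forecaster pictured C6-N5 as still long, with the allyl fragment only beginning to shift its double bond. It guessed a distance for each of these two bonds.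

Energies next: the level is ωB97M-V/def2-TZVP//B3LYP-D3(BJ)/def2-SVP in the gas phase, the energies are given in electronic energy and a barrier is counted from the reactant at its lowest located minimum, unless something else is named. How high is the climb? The calculation gives a barrier of 25.4 kcal/mol above the reactant at its lowest located minimum, in electronic energy at ωB97M-V/def2-TZVP//B3LYP-D3(BJ)/def2-SVP in the gas phase. The blind forecast of 21.0 kcal/mol for the barrier in electronic energy above the reactant at its lowest located minimum at ωB97M-V/def2-TZVP//B3LYP-D3(BJ)/def2-SVP in the gas phase was 4.4 kcal/mol too low. For the overall step, the computed value is a reaction energy of -16.5 kcal/mol between the reactant and the product, each at its lowest located minimum, in electronic energy at ωB97M-V/def2-TZVP//B3LYP-D3(BJ)/def2-SVP in the gas phase.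

Now the saddle point itself, which carries a single imaginary frequency of 223i cm-1. In that motion, of the stretching of the two forming and breaking bonds in the imaginary mode, C6-N5 makes up 70%. For the bond being made, the path ends with a C6-N5 distance of 1.47 Å at the product end of the path and passes through a C6-N5 distance of 2.27 Å at the transition state. The forecast of 2.15 Å for C6-N5 was 0.12 Å too short, which counts as a hit. The bond being broken starts from a C2-S1 distance of 1.87 Å at the reactant end of the path and reaches a C2-S1 distance of 2.56 Å at the transition state. The forecast of 2.35 Å for C2-S1 was 0.21 Å too short.

How far have the bonds come? A convention for that question: by bond order is meant the Wiberg bond order in the IAO basis, by charge the IAO charge, at B3LYP-D3(BJ)/def2-SVP. The optimised saddle point has a bond order of 0.28 for C6-N5 at the transition state and a bond order of 0.30 for C2-S1. Over the three allyl carbons it has a bond order of 1.46 for C4-C2 and a bond order of 1.45 for C6-C4. On the sulfur, the charges are 0.86 e on S1 at the reactant end of the path and 0.51 e on S1 at the transition state. On the nitrogen, the pair is -0.68 e on N5 at the reactant end of the path and -0.54 e on N5 at the transition state. In terms of progress, C6-N5 stands at 29% of its change in bond order, and C2-S1 stands at 65% of its change in bond order. The two forming and breaking bonds have made 47% of their change in bond order on average. The path has a single stage, and along the path C2-S1 changes before C6-N5. At the transition state, C2-S1 is further along than C6-N5. The blind forecast that the transition state would be early does not hold: this is a central transition state.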